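The bonds to be made and broken can be read from the labelled reaction `CC(C)/[N:8]=[C:5](\C)[CH-:7][N+:2]#[C:3]C>>CC(C)[n:8]1[c:3](C)[n:2][cH:7][c:5]1C`. The step drawn here, read from left to right, is a ring closure of a C-imidoyl nitrile ylide to an imidazole. One bond is new on the product side, C3-N8, and it closes the ring; the drawing marks no bond as broken. On the left stands an open chain, a single molecule, neutral overall, that carries two formal charges: a plus on N2 and a minus on C7, a carbon bearing one hydrogen. N2 is bound to C3 by a triple bond, and C5 is bound to N8 by a double bond. C3, the carbon at one end of the new bond, carries a methyl group; N8, the nitrogen at its other end, carries an isopropyl group; C5 carries the second methyl group. On the right stands an imidazole, again a single neutral molecule, with a ring of five atoms in the order N8, C3, N2, C7, C5 and with both formal charges gone. With the ring bonds drawn as localised, C3-N2 is a double bond in place of the triple bond, C5-N8 drops to a single bond, and C7-C5 rises to a double bond. A single level serves throughout, B3LYP-D3(BJ)/def2-SVP in the gas phase, for geometries and harmonic frequencies too; both reaction energies are taken between the reactant and the product, each at its lowest located minimum, the reactant side's energy being taken off the product side's; in this class one molecule becomes another. The electronic reaction energy of this step, -59.8 kcal/mol, becomes -56.4 kcal/mol with zero-point energy: the correction amounts to +3.4 kcal/mol. The correction is a change in zero-point energy, the energy that every vibration keeps even at absolute zero: as many molecules leave as entered, and what changes is how stiff the vibrations are. Leaving the class aside and counting all 14,077 computed steps in which one molecule becomes another, none larger than 26 non-hydrogen atoms, the corrections centre on a median of 0.0 kcal/mol, with four in five between -0.9 kcal/mol and +1.8 kcal/mol; where no class is known, nothing is added to the electronic reaction energy; keep a margin of 1.8 kcal/mol. Counting this class alone, 43 steps give a median correction of +3.0 kcal/mol, four in five between +2.7 kcal/mol and +3.3 kcal/mol; this step's own correction lies over that range. The reaction energy with zero-point energy of a further step of this class is estimated by its electronic reaction energy plus 3.0 kcal/mol, the margin being 0.3 kcal/mol, as far as that range reaches from the median; what the margin covers is the correction's spread, not the error of a reaction energy. On this step the coarser rule adds nothing: -59.8 kcal/mol against -56.4 kcal/mol computed, 3.4 kcal/mol apart, outside the coarser rule's margin of 1.8 kcal/mol. By the class's rule the estimate is -59.8 kcal/mol plus 3.0 kcal/mol, or -56.8 kcal/mol: a gap of 0.4 kcal/mol to the computed -56.4 kcal/mol, outside that rule's margin of 0.3 kcal/mol; on this step the class's rule is the closer of the two.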